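Which bonds change in `[CH3:9][OH:3].C/[N:4]=[CH:7]/CC1OCCO1>>[CH2:9]=[O:3].C[NH:4][CH2:7]CC1OCCO1`, and what does the calculation say of the barrier of this step? The step drawn here, read from left to right, is an uncatalysed transfer of two hydrogens from an alcohol to an imine.

H9-C7 forms, H3-N4 forms, H9-C9 breaks and O3-H3 breaks. In the same step, C9-O3 rises to a double bond and C7-N4 drops to a single bond. H9 thus passes from carbon to carbon, and H3 from oxygen to nitrogen.

The alcohol is methanol, `[CH3:9][OH:3]`. Its carbon, C9, carries three hydrogens, H9 among them, and the oxygen O3, and O3 carries H3. No further group stands on either atom. The imine is `C/[N:4]=[CH:7]/CC1OCCO1`, in which N4 and C7 are joined by a double bond. N4 carries a methyl group and no hydrogen. C7 carries one hydrogen and a methylene group, and the two groups are drawn on opposite sides of the double bond. That methylene group links C7 to a five-membered ring of three carbons and two oxygens. The ring carbon bonded to the methylene group stands between the two ring oxygens, which makes it an acetal carbon, and the other two ring carbons are bonded to each other. None of the ring atoms carries a label, and no ring bond is on the list of changes.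

The products are formaldehyde, `[CH2:9]=[O:3]`, and the secondary amine `C[NH:4][CH2:7]CC1OCCO1`. In the amine, N4 now bears the former H3 and C7 now bears two hydrogens, the former H9 being the new one, with the ring as it was.

Counted from the separated molecules: electronic energies, gas phase, geometries from B3LYP-D3(BJ)/def2-SVP throughout. +10.5 kcal/mol: by so much this step's barrier moves from B3LYP-D3(BJ)/def2-SVP, 18.8 kcal/mol, to ωB97M-V/def2-TZVP, 29.3 kcal/mol. In its class, 50 steps computed alike, the same change comes to +10.6 kcal/mol in the median and to between +10.3 kcal/mol and +12.3 kcal/mol in eight of ten: this step lies inside that span. For a next step of this class computed alike: add the class's median to the barrier at B3LYP-D3(BJ)/def2-SVP and allow for 1.7 kcal/mol: in eight of ten or more of these steps the sum lay that near the barrier at ωB97M-V/def2-TZVP. For this step the sum is 29.4 kcal/mol and the barrier at ωB97M-V/def2-TZVP 29.3 kcal/mol: 0.1 kcal/mol apart, within the allowance; without the median added the miss is 10.5 kcal/mol; this step is one of the 50 steps counted.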